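The bond that turns comes first: in every drawing here it links a pair of aromatic rings, and the job is to read what sits at each end of it. Behind geometries and energies stands OrbMol v2, which is a neural network potential. I go through the drawings first and the energies after.

In `Cc1ccn2c(c1)[n:8][c:1](-[c:4]1[cH:3]ccc[c:6]1Br)[c:5]2[CH2:7]N(C)C`, case A, C1-C4 ties an imidazopyridine to a benzene ring. C1 sits in the imidazole part, flanked by C5 and N8, while C4 sits between C3 and C6. A dimethylamino group hangs off the methylene carbon on C5, and a methyl group sits out on the pyridine part. Of the four atoms beside the axis of case A, C5 bears a methylene carbon, N8 is bare, C6 bears a bromine and C3 bears a hydrogen.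

In `Cc1c(O)c(C)c(C(=O)Nc2c(=O)n(C)[c:13](=O)[n:11](-[c:9]3[cH:12]ccc(C)[c:14]3C)[c:16]2[NH2:10])c2c1CC(C)(C)O2`, case B, N11-C9 ties a pyrimidine ring to a benzene ring. N11 sits between C13 and C16, and C9 sits between C12 and C14, with another methyl group on the carbon next to C14. An amide on the ring carbon beside C16 runs out to a fused dihydrobenzofuran bearing a hydroxyl group. Next to the axis of case B, C14 bears a methyl group, C12 bears a hydrogen, C16 bears an amino group and C13 bears a carbonyl oxygen.

In `COc1cc(C(=O)c2c[n:22][n:24](-[c:20]3[c:21](Br)ccc[cH:23]3)[c:17]2[NH2:18])cc(OC)c1OC`, case C, N24-C20 ties a pyrazole to a benzene ring. N24 sits between C17 and N22, and C20 sits between C21 and C23. A benzoyl group with methoxy groups on its far ring hangs off the pyrazole carbon beside C17. Next to the axis of case C, C17 bears an amino group, N22 is bare, C21 bears a bromine and C23 bears a hydrogen.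

Each shows a turn around the bond between two aromatic rings, through the flat form. How do the barriers rank across the set?

Each pass has a pair of edges, and I track which atom meets which, case A first. At the top C5 of case A faces C3 and N8 faces C6. At the outset the angle between the two ring planes of case A is about 55°, at the top 6°, at the finish about 85°. On the edge where C5 of case A faces C3, the closest contact at the top is H7···H3 at 1.93 Å. Barriers count from the starting form, as gas-phase electronic energy. The calculation lands on a saddle point 7.3 kcal/mol above the start for case A. A single starting conformer stands behind each barrier. The end minus the start of case A is 0.4 kcal/mol, too little to call one the lower. The potential stands in for ωB97M-V with def2-TZVPD.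

Case B gets the same walk. Going through the plane brings C16 of case B past C12 and C13 past C14. The twist of one ring against the other of case B goes from about 80° at the outset to 17° at the top and to about 85° at the finish. Where C16 of case B passes C12, the nearest approach is N10···H12 at 2.22 Å. That walk costs a 30.5 kcal/mol barrier for case B. The end minus the start of case B is 0.1 kcal/mol, too little to call one the lower. Each molecule has a single computed saddle point here, and more may exist.

Case C comes last. At the top C17 of case C faces C23 and N22 faces C21. The angle between the two ring planes of case C goes from about 75° at the outset to 8° at the top and to about 70° at the finish. On the edge where C17 of case C faces C23, the closest contact at the top is H18···H23 at 1.77 Å. The tally closes with a barrier of 14.2 kcal/mol for case C. The barriers rise in the order case A, case C, case B. The end of case C lies at 0.0 kcal/mol against the start, which counts as level. The molecules differ in more than the groups beside the axis.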